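`c1cc([C@@H:11]2[C@@H:8]3[CH:5]=[CH:7][C@@H:2]([CH:4]=[CH:1]3)[CH2:3]2)co1>>[cH:7]1[cH:5][cH:8][cH:1][cH:4][cH:2]1.c1cc([CH:11]=[CH2:3])co1`

`c1coc([C@H:11]2[C@H:8]3[CH:5]=[CH:7][C@H:2]([CH:4]=[CH:1]3)[CH2:3]2)n1>>[cH:7]1[cH:5][cH:8][cH:1][cH:4][cH:2]1.c1coc([CH:11]=[CH2:3])n1`

Read from left to right, both reactions drawn here are of one class: each is a retro-Diels-Alder loss of an alkene from a bicyclooctadiene to an arene.

Both reactions share the same core and the same bond changes. Each starting molecule is a six-membered carbon ring, C8, C5, C7, C2, C4, C1, with double bonds C5-C7 and C4-C1, and its bridgeheads C8 and C2 are spanned by a two-carbon bridge, C11 and C3. C3 is a bare methylene; C11 holds one hydrogen and the ring substituent. Two bonds break, C8-C11 and C2-C3, and no bond forms between atoms that were apart. C3-C11 rises to a double bond, and the six-membered ring becomes benzene, a product common to both members. The one change is the group on C11, an atom that stands directly on the breaking bond C8-C11. In the 3-furyl member that group is a furan, a five-membered ring with one oxygen, tied on through a ring carbon with no bond to the oxygen. In the oxazol-2-yl member it is an oxazole, a five-membered ring with one oxygen and one nitrogen, tied on through the ring carbon between them. That ring stays untouched and leaves on the alkene C3-C11, giving a vinylfuran from the 3-furyl member and a vinyloxazole from the oxazol-2-yl member.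

The energies at both levels rest on the geometries optimised at B3LYP-D3(BJ)/def2-SVP; a gap is called only where it is larger than 1.0 kcal/mol; for either member a barrier is the height above the reactant at its lowest located minimum; electronic energy and the gas phase hold for every barrier here.

The barriers at B3LYP-D3(BJ)/def2-SVP are 25.0 kcal/mol for the 3-furyl member and 23.2 kcal/mol for the oxazol-2-yl member, a gap of 1.8 kcal/mol with the oxazol-2-yl member as the lower.

The 3-furyl member's barrier stands at 33.0 kcal/mol and the oxazol-2-yl member's at 31.7 kcal/mol at ωB97M-V/def2-TZVP, a gap of 1.3 kcal/mol with the oxazol-2-yl member as the lower.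

Going from B3LYP-D3(BJ)/def2-SVP to ωB97M-V/def2-TZVP, the barrier of the 3-furyl member moves by +8.0 kcal/mol, that of the oxazol-2-yl member by +8.5 kcal/mol; the oxazol-2-yl member's barrier less the 3-furyl member's makes a gap of -1.8 kcal/mol before the change and of -1.3 kcal/mol after, a move of 0.5 kcal/mol.

Across 86 counted pairs of 83 reactions in this class, a barrier's move has a median size of 6.7 kcal/mol, a gap's move one of 0.3 kcal/mol, and eight of ten gaps move by no more than 0.9 kcal/mol; where the gap is called at B3LYP-D3(BJ)/def2-SVP, in 35 pairs, the order holds at ωB97M-V/def2-TZVP in 34, turns in none and is too close to call in 1; the count holds this pair too.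

As for a further pair of this class, the gap at ωB97M-V/def2-TZVP is estimated as the gap at B3LYP-D3(BJ)/def2-SVP, plus or minus 0.9 kcal/mol in eight cases of ten; a barrier by itself moves by 6.7 kcal/mol in the median, at least twice as far as a gap (0.3 kcal/mol); the 0.9 kcal/mol comes from the spread of the gaps' moves and holds nothing of the error of either level.

This pair's gap moves by 0.5 kcal/mol, within the 0.9 kcal/mol that eight of ten keep; the pair's order holds: the oxazol-2-yl member has the lower barrier at B3LYP-D3(BJ)/def2-SVP and at ωB97M-V/def2-TZVP.

How often such an estimate holds was counted on some computed cases of the class; for further cases it may hold less often.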